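Start with the groups, as drawn: `COc1ccc([C:7]2=[CH:3][C:8](=O)[C@@H:6]2Cl)cc1>>COc1ccc(/[C:7]([CH:3]=[C:8]=O)=[CH:6]/Cl)cc1`. The reactant is a four-membered carbon ring, a cyclobutenone. Going round it, C8 is the carbonyl carbon, and its neighbour C3 is an alkene carbon with one hydrogen and nothing else on it. C7, the other alkene carbon, carries the aryl group, a benzene ring with a methoxy group para to C7. C6 is the saturated ring carbon: it holds the chlorine and one hydrogen, and it is bonded to both C7 and C8. So the two substituents stand on neighbouring ring atoms, and the chlorine-bearing carbon is attached directly to the carbonyl carbon. Note to self: C6 is a stereocentre in the reactant, with four different neighbours.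

Now the product side. The ring is gone, and this is one molecule opening up, with no partner. An open chain runs from C6 through C7 and C3 to C8, and C8 still carries its oxygen, now as the end of a ketene. C8-C6 breaks. C8-C3 rises to a double bond, which gives the ketene its carbon-carbon-oxygen unit. C7-C6 rises to a double bond, and C3-C7 drops to a single bond. The alkene of the ring has therefore changed place: it stands between the aryl-bearing carbon and the chlorine-bearing carbon, and C6 is an alkene carbon with its chlorine and its hydrogen. One bond breaks, none forms between atoms that were apart, and the rest is a change of order along the chain.

The question for this step is how high the saddle point stands between these two structures. Energies are electronic, at B3LYP-D3(BJ)/def2-SVP; the barrier is counted from the minimum at the reactant end of the path; each number in a solvent rests on single points at the gas-phase geometries and is set against the gas phase; 0.5 kcal/mol or less counts as about the same. The calculation gives the ring opening a barrier of 32.6 kcal/mol in the gas phase. For acetonitrile, the conductor-like model raises the barrier by 1.8 kcal/mol; SMD raises it by 2.2 kcal/mol. For toluene, the conductor-like model raises the barrier by 1.0 kcal/mol; SMD raises it by 1.4 kcal/mol. In the conductor-like model the barrier comes out 0.8 kcal/mol higher in acetonitrile than in toluene. Charges are IAO charges. The labelled atoms are C3, C6, C7 and C8: C8-C6 breaks, C8-C3 and C7-C6 rise to double bonds, and C3-C7 drops to a single bond. The labelled atoms bear 0.24 e more charge, whatever its sign, at the transition state than at the reactant end of the path. Of every 100 steps computed alike whose labelled atoms bear over 0.10 e more charge, signs aside, at the transition state, acetonitrile in the conductor-like model lowers the barrier in 64, leaves it about the same in 20 and raises it in 16: this step is one of the 16 with the higher barrier; in SMD acetonitrile raises this step's barrier.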